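Start with what is on the page. In `[CH3:5][OH:8]` the carbon C5 carries the oxygen O8, O8 carries H8, and C5 also carries H5. In `FC(F)(F)Oc1cccc([CH:7]=[O:1])c1` the carbon C7 sits directly on the aryl ring and carries O1 as its carbonyl oxygen. The trifluoromethoxy group stands meta to C7 on that ring. The whole step is drawn as `[CH3:5][OH:8].FC(F)(F)Oc1cccc([CH:7]=[O:1])c1>>[CH2:5]=[O:8].FC(F)(F)Oc1cccc([CH2:7][OH:1])c1`. The step drawn here, read from left to right, is an uncatalysed transfer of two hydrogens from an alcohol to a carbonyl group. On paper H5-C5 breaks and H5-C7 forms, while O8-H8 breaks and H8-O1 forms. C5-O8 rises to a double bond and C7-O1 drops to a single bond.

From these structures the forecaster pictured H5 moving as a hydride and H8 as a proton. The forecaster reasoned that no metal, acid or base would be there to help. It concluded that the organic framework alone would have to bear the charge separation, and that such a neutral transfer should be costly. It reasoned that the trifluoromethoxy group should make C7 somewhat more electrophilic, but that the conjugated ring should also stabilize the aldehyde. The forecaster expected the exchange to be near thermoneutral or slightly uphill, so the transition state should sit near the middle of the path. The forecaster reasoned that the proton move from O8 to O1 would be cheap and quick to respond. It expected the hydride move from C5 to C7 to be the hard event, so H8-O1 should form before H5-C5 breaks. Both hydrogens should cross in a single transition state, and the forecaster expected one continuous descent with no plateau on the way.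

Now the calculation. The level is B3LYP-D3(BJ)/def2-SVP in the gas phase and the energies are given in electronic energy, unless something else is named; a barrier is counted from the complex of the two partners. The bond orders are of Wiberg's kind, in the IAO basis.

Watch H5 and H8 as they cross between the partners: at 24% of the stretch of the path in which the bonds change the electronic energy at B3LYP-D3(BJ)/def2-SVP in the gas phase is 20.2 kcal/mol above the complex of the two partners, with H5-C7 at 1.70 Å (bond order 0.11), H8-O1 at 1.47 Å (0.16), H5-C5 at 1.12 Å (0.84), O8-H8 at 0.99 Å (0.71).

Where does the transition state lie? The transition state lies at 49% of the stretch of the path in which the bonds change. And how far have the bonds come there? The blind forecast that the transition state would be central holds: judged by how far the bond changes have come at the transition state, 53% on average (under 40% early, over 60% late), the transition state is central; the per cent of the stretch says where it lies on the way, which is another measure.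

Do the bonds change together or one after the other? Along the path H8-O1 and H5-C7 change together. The blind forecast that H8-O1 would change before H5-C5 along the path stays open: the calculation does not settle it.

How high is the top of the path? The calculation gives a barrier of 38.7 kcal/mol in electronic energy above the complex of the two partners at ωB97M-V/def2-TZVP//B3LYP-D3(BJ)/def2-SVP in the gas phase. Its figure for the path itself is a barrier of 35.2 kcal/mol in electronic energy above the complex of the two partners at B3LYP-D3(BJ)/def2-SVP in the gas phase. The blind forecast of 36.0 kcal/mol for the barrier in electronic energy above the complex of the two partners at B3LYP-D3(BJ)/def2-SVP in the gas phase was 0.8 kcal/mol too high, which counts as a hit.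

And the shape of the whole path? The blind forecast that the path would run in one stage holds: the path has a single stage.

On the other side of the top, H5-C7 and H8-O1 are the bonds to read: at 96% of the stretch of the path in which the bonds change the electronic energy at B3LYP-D3(BJ)/def2-SVP in the gas phase is 19.9 kcal/mol above the complex of the two partners, with H5-C7 at 1.12 Å (bond order 0.87), H8-O1 at 0.98 Å (0.77), H5-C5 at 1.92 Å (0.06), O8-H8 at 1.65 Å (0.10).

The point at 96% of that stretch is not the path's end: its energy stands 10.7 kcal/mol above the minimum at the product end of the path. The step as a whole has a reaction energy of 9.2 kcal/mol in electronic energy between the minima at the two ends of the path at B3LYP-D3(BJ)/def2-SVP in the gas phase. At this level, and between those minima, the exchange is further uphill than the forecaster expected.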